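The question: how high is the barrier of the step `COc1ccccc1[C@:9]12C[C@@H](C#N)[C@H:2]([N:7]=[N:4]1)[N:3]=[N:8]2>>COc1ccccc1[C:9]1=[N:4][N:7]=[CH:2][C@H](C#N)C1.[N:3]#[N:8]`, and how does that number change with the level of theory?

C9 carries the methoxyphenyl ring and a methylene group, while C2 carries one hydrogen and stands next to the carbon with the cyano group. Three bridges join these two bridgehead carbons: the nitrogen pair N8-N3, the nitrogen pair N7-N4, and the two-carbon link with the cyano group. The step drawn here, read from left to right, is a retro-Diels-Alder loss of dinitrogen from the bridged adduct of an azine and an alkene or allene. Reading the two sides, C9-N8 and N3-C2 break, and N8 and N3 leave as dinitrogen. C9-N4 rises to a double bond, C2-N7 rises to a double bond, and N7-N4 drops to a single bond. The organic product is a six-membered ring that keeps the aryl group and the cyano group.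

The forecaster reasoned that the loss of so stable a small molecule would let both carbon-nitrogen bonds stretch in concert. It expected a developing six-electron cyclic array to help at the saddle point. It expected the aryl ring on C9 to stabilise the developing double bond there. The cyano group next to C2 was thought to help accept the electron reorganisation. For the reaction energy, the forecaster reasoned that turning a weak azo double bond into the nitrogen triple bond would push the same way as gaining a conjugated azine.

What follows is electronic energy at ωB97M-V/def2-TZVP on geometries from B3LYP-D3(BJ)/def2-SVP in the gas phase, with each barrier counted from the reactant at its lowest located minimum, wherever nothing else is named. For this saddle point the calculation finds a barrier of 11.0 kcal/mol at ωB97M-V/def2-TZVP//B3LYP-D3(BJ)/def2-SVP in the gas phase, in electronic energy, above the reactant at its lowest located minimum. The blind forecast of 28.0 kcal/mol for the barrier in electronic energy above the reactant at its lowest located minimum at ωB97M-V/def2-TZVP//B3LYP-D3(BJ)/def2-SVP in the gas phase turned out 17.0 kcal/mol too high.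

Turning to other levels, on the geometries optimised at B3LYP-D3(BJ)/def2-SVP, the saddle point's and those of the minima on both sides, the barrier in electronic energy above the reactant at its lowest located minimum in the gas phase comes to 7.3 kcal/mol at B3LYP-D3(BJ)/def2-SVP, 10.2 kcal/mol at M06-2X/6-31G(d), 11.7 kcal/mol at ωB97X-D/def2-SVP and 11.0 kcal/mol at ωB97M-V/def2-TZVP. Counted against the level of the geometries, in electronic energy in the gas phase, the change from B3LYP-D3(BJ)/def2-SVP to M06-2X/6-31G(d)//B3LYP-D3(BJ)/def2-SVP raises the barrier, counted from the reactant at its lowest located minimum, by 2.9 kcal/mol. Likewise, in electronic energy in the gas phase, the change from B3LYP-D3(BJ)/def2-SVP to ωB97X-D/def2-SVP//B3LYP-D3(BJ)/def2-SVP raises the barrier, counted from the reactant at its lowest located minimum, by 4.4 kcal/mol.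

Where the step leads is the last question. It ends at a -42.3 kcal/mol reaction energy at ωB97M-V/def2-TZVP//B3LYP-D3(BJ)/def2-SVP in the gas phase, in electronic energy, between the minima at the two ends of the path. The partner figure is a -41.5 kcal/mol reaction energy at B3LYP-D3(BJ)/def2-SVP in the gas phase, in electronic energy, between the minima at the two ends of the path. Apart, the molecules show a -39.3 kcal/mol reaction energy at ωB97M-V/def2-TZVP//B3LYP-D3(BJ)/def2-SVP in the gas phase, in electronic energy, between the separate, relaxed molecules of the two sides. The blind forecast of -45.0 kcal/mol for the reaction energy in electronic energy between the separate, relaxed molecules of the two sides at ωB97M-V/def2-TZVP//B3LYP-D3(BJ)/def2-SVP in the gas phase turned out 5.7 kcal/mol too low.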